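How can one saddle point have several barriers, and which of them is "the barrier" of this step?

Let us start from the drawing: `CNC(=O)[C@H]1C[C@@:8]2(C(=O)OC)[CH:4]=[CH:5][C@@H:9]1[O:6][C:2]2=O>>CNC(=O)[C@H]1C[C:8](C(=O)OC)=[CH:4][CH:5]=[CH:9]1.O=[C:2]=[O:6]`. As drawn, from left to right, this step is a retro-Diels-Alder loss of carbon dioxide from the bicyclic adduct of a 2-pyrone and an alkene. The carbocycle of the reactant has six ring atoms. C8 carries the methyl ester group and is bonded to the carbonyl carbon C2, to the alkene carbon C4 and to a ring methylene group. C9 carries O6 and is bonded to the alkene carbon C5, and its other ring neighbour bears the methylamide group. C2 and O6 form the bridge between C8 and C9. Comparing the two sides tells us which bonds change: C8-C2 and C9-O6 break, O6-C2 rises to a double bond, C8-C4 and C5-C9 each rise to a double bond, and C4-C5 drops to a single bond. The saddle point between these ends has the s-cis shape: the non-reacting carbonyl group on C8 has its oxygen on the same side of its bond to C8 as the forming double bond C8-C4.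

Now your question, in its parts. How high does that saddle point stand above the reactant? What becomes of the number when the same geometries go to other levels of theory? And where does the step end?

A barrier is a difference, and a difference needs its terms named. What follows is electronic energy at ωB97M-V/def2-TZVP on geometries from B3LYP-D3(BJ)/def2-SVP in the gas phase wherever nothing else is named, with each barrier counted from the reactant at its lowest located minimum. On that footing, the saddle point of this step carries a barrier of 36.2 kcal/mol in electronic energy above the reactant at its lowest located minimum at ωB97M-V/def2-TZVP//B3LYP-D3(BJ)/def2-SVP in the gas phase.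

Now keep the structures and change one thing only. With the saddle point and the minima on both sides kept as optimised at B3LYP-D3(BJ)/def2-SVP, the barrier in electronic energy above the reactant at its lowest located minimum in the gas phase comes to 28.9 kcal/mol at B3LYP-D3(BJ)/def2-SVP, 36.1 kcal/mol at M06-2X/6-311+G(d,p), 32.5 kcal/mol at PBE0-D3(BJ)/def2-TZVP, 34.3 kcal/mol at ωB97X-D/def2-TZVP and 36.2 kcal/mol at ωB97M-V/def2-TZVP. The geometries all come from one level, and it serves as the reference for each shift. Its own number is a barrier of 28.9 kcal/mol in electronic energy above the reactant at its lowest located minimum at B3LYP-D3(BJ)/def2-SVP in the gas phase. Against that reference, in electronic energy in the gas phase, the change from B3LYP-D3(BJ)/def2-SVP to M06-2X/6-311+G(d,p)//B3LYP-D3(BJ)/def2-SVP raises the barrier, counted from the reactant at its lowest located minimum, by 7.2 kcal/mol. Next in the row, in electronic energy in the gas phase, the change from B3LYP-D3(BJ)/def2-SVP to PBE0-D3(BJ)/def2-TZVP//B3LYP-D3(BJ)/def2-SVP raises the barrier, counted from the reactant at its lowest located minimum, by 3.6 kcal/mol. The third comparison runs the same way: in electronic energy in the gas phase, the change from B3LYP-D3(BJ)/def2-SVP to ωB97X-D/def2-TZVP//B3LYP-D3(BJ)/def2-SVP raises the barrier, counted from the reactant at its lowest located minimum, by 5.4 kcal/mol.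

Where, then, does the step lead? The step has a reaction energy of -13.6 kcal/mol in electronic energy between the minima at the two ends of the path at B3LYP-D3(BJ)/def2-SVP in the gas phase. It also has a reaction energy of -9.1 kcal/mol in electronic energy between the minima at the two ends of the path at ωB97M-V/def2-TZVP//B3LYP-D3(BJ)/def2-SVP in the gas phase.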